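`C=CC[N+:1](=[CH2:6])[O-:9].COB(OC)[C:5]#[CH:7]`

Start with the ring in which the bonds change, the five reacting atoms N1, C6, C7, C5 and O9 at the transition state of `C=CC[N+:1](=[CH2:6])[O-:9].COB(OC)[C:5]#[CH:7]>>C=CC[N:1]1[CH2:6][CH:7]=[C:5](B(OC)OC)[O:9]1`. As drawn, from left to right, this step is a 1,3-dipolar cycloaddition of a nitrone to an alkyne.

What can you read off the drawing? On the left, N1 carries the allyl group, a double bond to the methylene end C6, and O9 with its negative charge. In the partner, C5 and C7 are joined by a triple bond; C5 carries the boron with its two methoxy groups, and C7 carries a hydrogen. Which bonds are new? Two bonds form, C6-C7 and O9-C5, so the boron group ends up on the carbon bonded to oxygen. C6-N1 drops to a single bond, and C7-C5, drawn triple on the left, stands double on the right.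

The saddle point and the minima on both sides were optimised at B3LYP-D3(BJ)/def2-SVP, and every other level here is a single point on those geometries. That leaves you with three questions. How high is the barrier at this level? What does the choice of starting point do to it? What do the other levels give for this one saddle point?

Energies are given in electronic energy at B3LYP-D3(BJ)/def2-SVP in the gas phase and a barrier is counted from the separated molecules, unless something else is named. For the climb to this saddle point, the calculation finds a 0.7 kcal/mol barrier in electronic energy above the separated molecules at B3LYP-D3(BJ)/def2-SVP in the gas phase. And if you start from the two partners in contact? Then you have a 12.5 kcal/mol barrier in electronic energy above the complex of the two partners at B3LYP-D3(BJ)/def2-SVP in the gas phase. Counted from the complex of the two partners the barrier in electronic energy at B3LYP-D3(BJ)/def2-SVP in the gas phase is 11.8 kcal/mol higher than counted from the separated molecules. Keep basis-set superposition in mind: with a double-zeta basis, partners that sit close use each other's basis functions, so the complex and the saddle point both come out a few kcal/mol too low relative to the separated molecules.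

Now take the other levels in turn. The single point at B3LYP/6-31G(d) yields an 8.7 kcal/mol barrier in electronic energy above the separated molecules at B3LYP/6-31G(d)//B3LYP-D3(BJ)/def2-SVP in the gas phase. The one at M06-2X/def2-TZVP yields a 9.2 kcal/mol barrier in electronic energy above the separated molecules at M06-2X/def2-TZVP//B3LYP-D3(BJ)/def2-SVP in the gas phase.

What about the whole step, from the separate molecules to `C=CCN1CC=C(B(OC)OC)O1`? The level of the geometries gives a -47.0 kcal/mol reaction energy in electronic energy between the separate, relaxed molecules of the two sides at B3LYP-D3(BJ)/def2-SVP in the gas phase. Your next level gives a -42.0 kcal/mol reaction energy in electronic energy between the separate, relaxed molecules of the two sides at B3LYP/6-31G(d)//B3LYP-D3(BJ)/def2-SVP in the gas phase. The last one gives a -44.7 kcal/mol reaction energy in electronic energy between the separate, relaxed molecules of the two sides at M06-2X/def2-TZVP//B3LYP-D3(BJ)/def2-SVP in the gas phase.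

How large is each shift in the barrier, then, measured from the level of the geometries? Keep the same order of levels. Set against B3LYP-D3(BJ)/def2-SVP, B3LYP/6-31G(d)//B3LYP-D3(BJ)/def2-SVP raises the barrier, counted from the separated molecules, by 8.0 kcal/mol; both barriers are in electronic energy in the gas phase. For the remaining level, set against B3LYP-D3(BJ)/def2-SVP, M06-2X/def2-TZVP//B3LYP-D3(BJ)/def2-SVP raises the barrier, counted from the separated molecules, by 8.5 kcal/mol; both barriers are in electronic energy in the gas phase.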